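`FC(F)[CH2:8][OH:7].N#Cc1ccc([C:6](C(F)(F)F)=[O:4])cc1`

As drawn, C8 carries the hydroxyl oxygen O7, the hydrogen H8 and a difluoromethyl group. C6 carries a trifluoromethyl group, a ring with a para cyano group, and the carbonyl oxygen O4 on a double bond. The step as drawn is `FC(F)[CH2:8][OH:7].N#Cc1ccc([C:6](C(F)(F)F)=[O:4])cc1>>FC(F)[CH:8]=[O:7].N#Cc1ccc([C@H:6](C(F)(F)F)[OH:4])cc1`. As drawn, from left to right, this step is an uncatalysed transfer of two hydrogens from an alcohol to a carbonyl group. Two bonds form, H8-C6 and H7-O4, and two break, H8-C8 and O7-H7. C8-O7 rises to a double bond and C6-O4 drops to a single bond.

What might one read into these groups? The forecaster reasoned that the trifluoromethyl group and the cyanophenyl ring would make C6 strongly electrophilic. It reasoned that this would favour a lower barrier. The forecaster argued that the difluoromethyl group next to C8 would fight any positive character on that carbon, so the alcohol should part with H8 poorly. The forecaster judged that a neutral double transfer with no metal or base would be intrinsically costly. It thought that moving H7 between the two oxygens would be easier than moving H8 between the two carbons. The forecaster expected O7-H7 to loosen ahead of H8-C6 forming, and it reasoned that H8 would leave C8 more readily once H7 had begun to move. The forecaster judged the energetics balanced, so the transition state should sit near the middle of the path. It pictured a single saddle with no intermediate, so the path should run in a single stage.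

Now the calculation. For all that comes next, unless the sentence names something else, read every energy as electronic energy at B3LYP-D3(BJ)/def2-SVP in the gas phase and every barrier as measured from the complex of the two partners. By bond order is meant the Wiberg bond order in the IAO basis, by charge the IAO charge.

How far is H8 from C6 at the first point to check, and H7 from O4? The point at 27% of the stretch of the path in which the bonds change has an electronic energy at B3LYP-D3(BJ)/def2-SVP in the gas phase of 19.6 kcal/mol above the complex of the two partners, with 1.68 Å for H8-C6 (bond order 0.12), 1.48 Å for H7-O4 (0.16), 1.12 Å for H8-C8 (0.80), 0.99 Å for O7-H7 (0.70).

Where does the transition state lie? The transition state is reached at 48% of the stretch of the path in which the bonds change.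

How high is it? The calculation gives a barrier that comes to 38.5 kcal/mol above the complex of the two partners, in electronic energy at ωB97M-V/def2-TZVP//B3LYP-D3(BJ)/def2-SVP in the gas phase. The path itself carries a barrier that comes to 32.0 kcal/mol above the complex of the two partners, in electronic energy at B3LYP-D3(BJ)/def2-SVP in the gas phase. The blind forecast of 33.0 kcal/mol for the barrier in electronic energy above the complex of the two partners at B3LYP-D3(BJ)/def2-SVP in the gas phase lies 1.0 kcal/mol over the calculated value and counts as a hit. The blind forecast that the transition state would be central holds: judged by how far the bond changes have come at the transition state, 52% on average (under 40% early, over 60% late), the transition state is central; the per cent of the stretch says where it lies on the way, which is another measure.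

Is H7-O4 ahead of O7-H7 at that saddle? H7-O4 and O7-H7 are about equally far along at the transition state.

And do H7-O4 and H8-C6 move one after the other? Along the path H7-O4 and H8-C6 change together. On the sequence, the blind forecast that O7-H7 would change before H8-C6 along the path stays open: the calculation does not settle it. The forecast that the path would run in one stage holds: along the path the bonds change in one stage.

What remains of H8-C8 and O7-H7 further along? The point at 96% of the stretch of the path in which the bonds change has an electronic energy at B3LYP-D3(BJ)/def2-SVP in the gas phase of 17.4 kcal/mol above the complex of the two partners, with 1.11 Å for H8-C6 (bond order 0.83), 0.98 Å for H7-O4 (0.78), 1.80 Å for H8-C8 (0.07), 1.75 Å for O7-H7 (0.08). From the point at 96% of that stretch the energy has 9.6 kcal/mol yet to fall to the minimum at the product end of the path. The calculation finds a 7.8 kcal/mol reaction energy between the minima at the two ends of the path, in electronic energy at B3LYP-D3(BJ)/def2-SVP in the gas phase. At this level, and between these minima, the step is more uphill than the forecaster's guess of balanced energetics.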